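`C[C:1](=O)[O:5][C@@H:9](C)[C@H:2](N)O`

An acetyl group on O5, a methyl group and a hydrogen on C9, and an amino group, a hydroxyl group and a hydrogen on C2 are what sits at the reacting atoms of `C[C:1](=O)[O:5][C@@H:9](C)[C@H:2](N)O>>C[CH:9]=[O:5].C[C:1](=O)[C@H:2](N)O`. A carbon-carbon bond forms, a carbon-carbon bond breaks, a carbon-oxygen bond breaks and a carbon-oxygen single bond becomes a double bond: this step and the other members of its class, steps that start from one molecule, taken from two public data sets and computed anew, share this pattern of bonds. Of a structure only the changing bonds, and which of them have an atom in common, decide on membership; 10 non-hydrogen atoms is the largest member's size. The reactant is an ester: C1 is the carbonyl carbon of the acetyl group, and O5 joins it to C9, which is bonded in turn to C2. Both C9 and C2 are stereocentres as drawn. One molecule enters the step and two leave it. C2-C9 breaks, which separates the two carbons that carry the ester oxygen and the amino group, and C1-O5 breaks, which frees the acetyl carbon from the ester oxygen. At the saddle point the reacting atoms C1, O5, C9 and C2 form a ring of four atoms. The new bond C2-C1 joins the acetyl carbon to the carbon bearing the amino and hydroxyl groups, giving the ketone `CC(=O)[C@H](N)O`, and C9-O5 rises to a double bond, giving acetaldehyde `C[CH:9]=[O:5]`, in which C9 is a stereocentre no longer. Barriers from the minimum at the reactant end of the path, in electronic energy, in the gas phase, on geometries optimised at B3LYP-D3(BJ)/def2-SVP. This step's barrier reads 93.5 kcal/mol at B3LYP/def2-SVP and 91.5 kcal/mol at B3LYP-D3(BJ)/def2-SVP, a move by -2.0 kcal/mol. Its class, 107 steps computed alike, has a median of -1.2 kcal/mol for that change, with eight of ten from -2.2 kcal/mol to -0.3 kcal/mol: this step lies inside that span. What carries over to a next step computed alike is the barrier at B3LYP/def2-SVP plus the class's median, with an allowance of 1.0 kcal/mol, as an estimate of the barrier at B3LYP-D3(BJ)/def2-SVP: of the steps counted, eight of ten or more bear that out. Taken as it is, this step's barrier at B3LYP/def2-SVP misses the one at B3LYP-D3(BJ)/def2-SVP by 2.0 kcal/mol; with the median added the sum reads 92.3 kcal/mol and misses by 0.8 kcal/mol: within the allowance. The 107 steps counted include this step.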